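`Clc1cccc(-[n:9]2[n:6][n:8][c:3](-c3ccccc3)[n:7]2)c1`

On N9 sits a chlorophenyl ring, with the chlorine meta to the point of attachment; on C3 sits a plain phenyl ring. N6, N7 and N8 carry no substituent. The step as drawn: `Clc1cccc(-[n:9]2[n:6][n:8][c:3](-c3ccccc3)[n:7]2)c1>>Clc1cccc([N-:9][N+:7]#[C:3]c2ccccc2)c1.[N:6]#[N:8]`. As drawn, from left to right, this step is a loss of dinitrogen from a 2,5-disubstituted tetrazole to a nitrile imine.

The tetrazole ring is five-membered, with four nitrogens and one carbon. Going round it from the nitrogen with the aryl group, the atoms run N9, N6, N8, C3, N7 and back to N9. Two routes therefore link the substituted atoms N9 and C3: a short one through N7 alone, and one through the pair N6 and N8.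

Two bonds break: C3-N8 and N9-N6. These are the two links that tie the pair N6 and N8 into the ring, and cutting both opens the ring and releases that pair as one molecule. N6-N8 is the triple bond of dinitrogen in the product. The route through N7 stays as an open chain: aryl group, N9, N7, C3, phenyl group. New in that chain is the C3-N7 triple bond. N9 now bears the aryl group and a formal negative charge, N7 a formal positive charge, and C3 the phenyl group and its triple bond to N7. The chlorine and the two outer rings are drawn unchanged on both sides.

Gas phase, electronic energies, barriers from the reactant at its lowest located minimum; the geometries come from B3LYP-D3(BJ)/def2-SVP. 44.3 kcal/mol at M06-2X/def2-TZVP, 46.1 kcal/mol at ωB97M-V/def2-TZVP: this step's barrier moves by +1.8 kcal/mol between the two. The class's own record, 125 steps computed alike: a median move of +1.2 kcal/mol, eight of ten from +0.7 kcal/mol to +1.9 kcal/mol: this step lies inside that span. The barrier at M06-2X/def2-TZVP with the class's median added came within 0.7 kcal/mol of the barrier at ωB97M-V/def2-TZVP in eight of ten or more of these steps: allow for as much on a next step of the class. Tried on this step: 45.5 kcal/mol expected, 46.1 kcal/mol found at ωB97M-V/def2-TZVP: off by 0.6 kcal/mol, inside the allowance.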